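I look at the reactant first: `C[C:3]([C:4](C)(N)[CH3:8])=[C:6]=N`. C4 is a saturated carbon with four neighbours. It bears an amino group, an unlabelled methyl group, the methyl carbon C8, and C3. C3 bears a methyl group of its own and is drawn with a double bond to C6. C6 is drawn with a second double bond to a nitrogen that carries one hydrogen. That makes C6 the middle atom of a cumulated unit.

Now the product: `[H]/N=[C:6](/[C:3](C)=[C:4](/C)N)[CH3:8]`. The methyl carbon C8 sits on C6. So C8-C4 breaks. And C8-C6 forms. C3 stands between C4 and C6, so the reacting atoms C8, C4, C3 and C6 make a ring of four atoms at the saddle point. The drawn bonds around C3 change too. C3-C6 drops to a single bond. C3-C4 rises to a double bond. The amino group stays on C4 and now stands on a double-bonded carbon. C6 keeps its double bond to nitrogen.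

What would one say from the drawings alone? The forecaster reasoned that the methyl group moves with its bonding pair. It reasoned that C4 would then turn short of electrons while C6 would take up the incoming group. The forecaster argued that the lone pair of the amino group should feed into C4 as C8 leaves. The forecaster judged methyl to be a poor migrating group, and it expected the bridge to give the methyl group no support of its own. From these two sides the forecaster guessed its barrier. For the geometry it pictured a roughly even bridge, and it expected the methyl carbon to sit closer to C4 than to C6. The forecaster thought that the amino group helps the loss of C8 more than the cumulated carbon asks for its arrival, so it expected C8-C4 to be the further advanced of the two.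

I turn to the saddle point and ask for distances. The calculation gives this comparison for the bridge: C8-C6 at the transition state, 2.10 Å, is shorter than C8-C4, 2.30 Å. The guess that the methyl carbon would sit closer to C4 than to C6 did not hold. On the breaking bond: the blind forecast of 1.95 Å for C8-C4 at the transition state was 0.35 Å too short. On the forming bond: the forecast of 2.05 Å for C8-C6 was 0.05 Å too short, which counts as a hit.

Next I ask how much bonding is there. A note on terms: by bond order is meant the Wiberg bond order in the IAO basis, by charge the IAO charge, at B3LYP-D3(BJ)/def2-SVP on the data set's geometries. The calculation gives C8-C4 with a bond order of 0.33 at the transition state and C8-C6 with a bond order of 0.43. On how far each has come: C8-C4 has made 67% of its change in bond order, and C8-C6 has made 42% of its change in bond order. On the two changing bonds: the blind forecast that C8-C4 would be further along than C8-C6 at the transition state has the numbers leaning in its favour: they put C8-C4 ahead, though not by enough on every measure for a firm call. The average comes next: the two forming and breaking bonds have made 55% of their change in bond order on average at the transition state. On where the saddle point stands between the two sides: the transition state is central.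

What of the frame that carries the bridge? The calculation gives C3-C6 with a bond order of 1.52 at the transition state and C3-C4 with a bond order of 1.11.

Where does the charge sit in the bridge? The calculation puts a charge of -0.56 e on C8, beside a charge of 0.25 e on C4 and a charge of 0.20 e on C6.

Now I need energies, and a convention comes with them: unless something else is named, an energy here is an electronic energy at B3LYP-D3/TZVP in the gas phase, and a barrier is counted from the reactant as the data set optimised it on its own. The RGD1 data set reports no path followed from this saddle point at a DFT level; it assigned the saddle point to this reaction with a trained classifier; the energies, at B3LYP-D3/TZVP, are the set's own, and the bond orders and charges are ours, at B3LYP-D3(BJ)/def2-SVP on the set's geometries. The data set lists this step in the opposite direction: the side told here as the reactant is the one that it lists as the product, and the barrier told here is counted from the data set's own energies of the saddle point and of that side.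

How high is the climb? The calculation gives a barrier of 63.5 kcal/mol in electronic energy at B3LYP-D3/TZVP in the gas phase (above the reactant as the data set optimised it on its own). On the barrier: the blind forecast of 40.0 kcal/mol for the barrier in electronic energy at B3LYP-D3/TZVP in the gas phase (above the reactant as the data set optimised it on its own) was 23.5 kcal/mol too low.

How do the two sides compare? The calculation gives a -14.4 kcal/mol reaction energy in electronic energy at B3LYP-D3/TZVP in the gas phase (between the molecules of the two sides, each as the data set optimised it on its own). For the way back the calculation gives a reverse barrier of 77.9 kcal/mol in electronic energy at B3LYP-D3/TZVP in the gas phase (above the product as the data set optimised it on its own).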